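The azide `CS(=O)(=O)[N:1]=[N+:8]=[N-:6]` carries a methanesulfonyl group on N1, the nitrogen at one end of its three-nitrogen chain; N8 stands in the middle and N6 at the free end. The alkyne `COCC[C:5]#[CH:4]` has two different carbons: C4 bears only a hydrogen, and C5 bears the chain that runs through two methylene units to a methoxy group. Each end of the azide can meet either carbon.

Which bonds can form? One way of joining the molecules is `CS(=O)(=O)[N:1]=[N+:8]=[N-:6].COCC[C:5]#[CH:4]>>COCC[c:5]1[n:1](S(C)(=O)=O)[n:8][n:6][cH:4]1`: N1-C5 forms and N6-C4 forms in the same step, giving `COCCc1cnnn1S(C)(=O)=O`, with the chain and the sulfonyl group on neighbouring ring atoms. This is the substituted carbon at substituted nitrogen path. The other way is `CS(=O)(=O)[N:1]=[N+:8]=[N-:6].COCC[C:5]#[CH:4]>>COCC[c:5]1[n:6][n:8][n:1](S(C)(=O)=O)[cH:4]1`: N1-C4 forms and N6-C5 forms in the same step, giving `COCC[c:5]1[cH:4][n:1](S(C)(=O)=O)[n:8][n:6]1`, where C4 stands between the ring atoms that bear the sulfonyl group and the chain. This is the substituted carbon at terminal nitrogen path.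

Which way should the ends pair up, going by the structures alone? The forecaster reasoned that the sulfonyl group would drain density from the azide. It reasoned that N6 would then be the electrophilic end and that N1 would act as the nucleophilic end. The forecaster thought that the alkyl chain would push density onto C4 and that C5 would carry positive character more readily. The forecaster argued that pairing N6 with C4 and N1 with C5 would put the electrophilic end on the nucleophilic carbon and that the opposite pairing should raise the barrier. The forecaster judged that the neighbouring chain and sulfonyl group would add a penalty to the first pairing and that this penalty should only shrink the gap. The forecaster expected that the substituted carbon at substituted nitrogen path would have the lower barrier by a small gap.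

Unless the sentence names something else, read every energy as electronic energy at ωB97M-V/def2-TZVP on geometries from B3LYP-D3(BJ)/def2-SVP in the gas phase and every barrier as measured from the separated molecules. On the order of the two barriers, the blind forecast that the substituted carbon at substituted nitrogen path would have the lower barrier holds: the barrier in electronic energy above the separated molecules at ωB97M-V/def2-TZVP//B3LYP-D3(BJ)/def2-SVP in the gas phase on the substituted carbon at substituted nitrogen path, 19.1 kcal/mol, is lower than that on the substituted carbon at terminal nitrogen path, 21.1 kcal/mol. As for the size of their separation, the blind forecast of 1.5 kcal/mol for the gap by which the substituted carbon at substituted nitrogen path would lie below the other, both barriers taken in electronic energy above the separated molecules at ωB97M-V/def2-TZVP//B3LYP-D3(BJ)/def2-SVP in the gas phase, came out 0.5 kcal/mol too small, which counts as a hit.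

In the calculation, the barrier in electronic energy above the separated molecules at ωB97M-V/def2-TZVP//B3LYP-D3(BJ)/def2-SVP in the gas phase of the substituted carbon at terminal nitrogen path lies 2.0 kcal/mol above that of the substituted carbon at substituted nitrogen path, and the substituted carbon at substituted nitrogen path is favoured over the substituted carbon at terminal nitrogen path, of the paths computed.

What do the two transition states look like? Bond orders are Wiberg bond orders in the IAO basis, at B3LYP-D3(BJ)/def2-SVP. Begin with the two distances in the structure where N1 meets C5 and N6 meets C4: N1-C5 at the transition state of the substituted carbon at substituted nitrogen path, 2.25 Å, is longer than N6-C4, 2.10 Å. In the other pairing, where N1 meets C4 and N6 meets C5, N1-C4 at the transition state of the substituted carbon at terminal nitrogen path, 2.14 Å, is shorter than N6-C5, 2.22 Å. N1-C4 and N6-C5 are about equally far along at the transition state of the substituted carbon at terminal nitrogen path.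

How evenly do the two new bonds grow within each structure? The synchronicity at the transition state of the substituted carbon at substituted nitrogen path, 0.86, is smaller than that at the transition state of the substituted carbon at terminal nitrogen path, 0.95.

And how much of the bond making has been done at each saddle point? The mean share of their change in bond order that the two forming bonds have made at the transition state of the substituted carbon at substituted nitrogen path, 22%, and that at the transition state of the substituted carbon at terminal nitrogen path, 23%, are about the same, and the transition state is early in both paths.

Now the two ring products, set against the starting molecules. The reaction energy in electronic energy between the separate, relaxed molecules of the two sides at ωB97M-V/def2-TZVP//B3LYP-D3(BJ)/def2-SVP in the gas phase on the substituted carbon at substituted nitrogen path, -66.4 kcal/mol, and that on the substituted carbon at terminal nitrogen path, -66.3 kcal/mol, are about the same.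

A second reading of the two barriers remains: the barrier in electronic energy above the separated molecules at B3LYP-D3(BJ)/def2-SVP in the gas phase on the substituted carbon at substituted nitrogen path, 9.8 kcal/mol, is lower than that on the substituted carbon at terminal nitrogen path, 13.8 kcal/mol.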